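Read from the drawn reaction, `N#CC[N:6]=[N+:3]=[N-:9].c1cncc([C:1]#[CH:5])c1>>N#CC[n:6]1[n:3][n:9][c:1](-c2cccnc2)[cH:5]1`, two bonds have to be made, N6-C5 and N9-C1, and none is drawn as broken. The azide `N#CC[N:6]=[N+:3]=[N-:9]` brings the nitrogen chain N6, N3, N9, with the cyanomethyl group on N6. The alkyne `[CH:5]#[C:1]c1cccnc1` brings C5, which carries the hydrogen, and C1, which carries the pyridine ring. N6 bonds to C5 and N9 bonds to C1. The product `N#CC[n:6]1[cH:5][c:1](-c2cccnc2)[n:9][n:3]1` holds a new ring of five members, and the atoms of C5-C1 and of N3-N9 stay bonded to each other inside it. As drawn, from left to right, this step is a 1,3-dipolar cycloaddition of an azide to an alkyne.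

The saddle point and the minima on both sides were optimised at B3LYP-D3(BJ)/def2-SVP, in gas phase. Every other level in this discussion is a single point on those geometries. How high is the barrier of this step at the geometry's own level? What does each of the other levels do to that number? And what becomes of the reaction energy? Barriers are counted from the separated molecules; unless something else is named they are given in electronic energy, in the gas phase, at B3LYP-D3(BJ)/def2-SVP.

Consider the shifts in turn, beginning with the pair of levels that share one functional and differ in basis set. Set against B3LYP-D3(BJ)/def2-SVP, B3LYP/6-31G(d)//B3LYP-D3(BJ)/def2-SVP raises the barrier, counted from the separated molecules, by 4.5 kcal/mol, both in electronic energy in the gas phase (this shift includes the effect of dropping the dispersion correction). With the second basis set of that pair, set against B3LYP-D3(BJ)/def2-SVP, B3LYP/def2-SVP//B3LYP-D3(BJ)/def2-SVP raises the barrier, counted from the separated molecules, by 5.6 kcal/mol, both in electronic energy in the gas phase. The two remaining levels each bring a functional and a basis set of their own. For the first of these, set against B3LYP-D3(BJ)/def2-SVP, ωB97M-V/def2-TZVP//B3LYP-D3(BJ)/def2-SVP raises the barrier, counted from the separated molecules, by 5.7 kcal/mol, both in electronic energy in the gas phase. For the second, set against B3LYP-D3(BJ)/def2-SVP, ωB97X-D/6-311+G(d,p)//B3LYP-D3(BJ)/def2-SVP raises the barrier, counted from the separated molecules, by 5.6 kcal/mol, both in electronic energy in the gas phase.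

What, then, are the barriers themselves, taken in that order of levels? In the calculation, on the geometries optimised at B3LYP-D3(BJ)/def2-SVP, the saddle point's and those of the minima on both sides, the barrier in electronic energy above the separated molecules in the gas phase comes to 13.9 kcal/mol at B3LYP-D3(BJ)/def2-SVP, 18.3 kcal/mol at B3LYP/6-31G(d), 19.4 kcal/mol at B3LYP/def2-SVP, 19.6 kcal/mol at ωB97M-V/def2-TZVP and 19.5 kcal/mol at ωB97X-D/6-311+G(d,p).

The far end of the path is a separate matter: how much energy lies between the two sides of the drawn equation? At the geometry's own level, the calculation arrives at a reaction energy of -74.8 kcal/mol in electronic energy between the separate, relaxed molecules of the two sides at B3LYP-D3(BJ)/def2-SVP in the gas phase. The pair with the shared functional carries a reaction energy of -70.1 kcal/mol in electronic energy between the separate, relaxed molecules of the two sides at B3LYP/6-31G(d)//B3LYP-D3(BJ)/def2-SVP in the gas phase and a reaction energy of -69.2 kcal/mol in electronic energy between the separate, relaxed molecules of the two sides at B3LYP/def2-SVP//B3LYP-D3(BJ)/def2-SVP in the gas phase. The two remaining levels carry a reaction energy of -74.2 kcal/mol in electronic energy between the separate, relaxed molecules of the two sides at ωB97M-V/def2-TZVP//B3LYP-D3(BJ)/def2-SVP in the gas phase and a reaction energy of -75.3 kcal/mol in electronic energy between the separate, relaxed molecules of the two sides at ωB97X-D/6-311+G(d,p)//B3LYP-D3(BJ)/def2-SVP in the gas phase.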